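`C[C:4](N)=[O:2].C[CH2:5]O`

Take the ring of four reacting atoms at the saddle point, C4, O2, H5 and C5, and find them in the reaction as drawn: `C[C:4](N)=[O:2].C[CH2:5]O>>C[C@@:4](N)([OH:2])[C@H:5](C)O`. A class here gathers steps in which the same bonds change; in this step a carbon-carbon bond forms, a hydrogen-oxygen bond forms, a carbon-hydrogen bond breaks and a carbon-oxygen double bond becomes a single bond; its fellow members are steps that start from two molecules, from a public data set, recomputed here. In the steps of one class the same bonds change and the same ones share an atom; the members have at most 10 non-hydrogen atoms.

What are the two molecules? On the left you have acetamide, and its reacting carbon C4 carries a methyl group and an amino group, with a double bond to O2. Beside it stands ethanol, whose C5 is the carbon that bears the hydroxyl group, a methyl group and two hydrogens, one of them H5. Which bonds change between these named atoms? On the ethanol side the C5-H5 bond breaks, and C5-C4 forms as the new carbon-carbon bond. On the amide side H5-O2 forms, and C4-O2 drops to a single bond. What is new in the product? C4 now bears an amino group and a hydroxyl group on one carbon, that hydroxyl group being O2 with the former H5, and C5 now bears one hydrogen. Both C4 and C5 are drawn as stereocentres.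

B3LYP-D3(BJ)/def2-SVP, gas phase, for energies, geometries and harmonic frequencies alike; in this class two molecules meet at the saddle point, and both barriers count from the separated molecules. The zero-point energy is the vibrational energy left at absolute zero; the saddle point's share less the starting point's is added to the electronic barrier. For this step the calculation gives 73.2 kcal/mol in electronic energy and 70.7 kcal/mol with zero-point energy: its correction is -2.5 kcal/mol. Over 86 counted steps of the class: a median correction of -2.0 kcal/mol, -2.9 kcal/mol to -1.0 kcal/mol for four in five; this step's correction lies inside that range. The rule to carry over: electronic barrier less 2.0 kcal/mol gives the barrier with zero-point energy, within 1.0 kcal/mol for at least four in five counted steps. Tried on this step: 73.2 kcal/mol with 2.0 kcal/mol taken off comes to 71.2 kcal/mol; the calculation gives 70.7 kcal/mol: 0.5 kcal/mol off, inside the margin.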